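I start with what the forecaster had: the structures, the bonds that change, the level, the medium and the question. It had no number from the calculation. The reaction as drawn is `c1ccc([C:8]([CH:1]=[C:4]=[O:3])=[O:10])cc1.FC(F)(F)[CH:6]=[O:7]>>FC(F)(F)[C@H:6]1[O:10][C:8](c2ccccc2)=[CH:1][C:4](=[O:3])[O:7]1`. The step drawn here, read from left to right, is a [4+2] cycloaddition of an alpha-oxoketene with a carbonyl compound to a 1,3-dioxin-4-one. Partner A is `[O:3]=[C:4]=[CH:1][C:8](=[O:10])c1ccccc1`, which bears C1, O3, C4, C8 and O10, and partner B is `[O:7]=[CH:6]C(F)(F)F`, which bears C6 and O7.

I read the drawing. C8 bears the phenyl ring and O10. C1 joins C8 to C4, and C4 carries O3. C6 bears the trifluoromethyl group and O7. Two bonds form: O10-C6 and C4-O7. A six-membered ring closes through C6, O10, C8, C1, C4 and O7. C8-C1 rises to a double bond. O10-C8, C1-C4 and C6-O7 each drop to a single bond.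

Now the forecaster's line of thought. The forecaster reasoned that C4 would be a strong electrophile for the lone pair of O7. It reasoned that the trifluoromethyl group would make C6 unusually electrophilic. It expected C4-O7 to be the tighter forming bond at the saddle point and O10-C6 the looser one. It expected a low intrinsic barrier. The forecaster reasoned that assembling two molecules would add to that in free energy. The forecaster judged that both forming bonds would be partly formed at the saddle point. It concluded that the transition state would be central.

I turn to the calculation and take one item at a time. The path runs in one stage. I fix one convention before any energy: what follows is free energy (harmonic, 1 M) at ωB97M-V/def2-TZVP on geometries from B3LYP-D3(BJ)/def2-SVP in the gas phase wherever nothing else is named, with each barrier counted from the separated molecules. How high is the climb? The calculation gives a barrier of 15.0 kcal/mol in free energy (harmonic, 1 M) above the separated molecules at ωB97M-V/def2-TZVP//B3LYP-D3(BJ)/def2-SVP in the gas phase. The blind forecast of 17.0 kcal/mol for the barrier in free energy (harmonic, 1 M) above the separated molecules at ωB97M-V/def2-TZVP//B3LYP-D3(BJ)/def2-SVP in the gas phase was 2.0 kcal/mol too high, which counts as a hit. For the step as a whole, I then read a reaction energy of -15.4 kcal/mol in free energy (harmonic, 1 M) between the separate, relaxed molecules of the two sides at ωB97M-V/def2-TZVP//B3LYP-D3(BJ)/def2-SVP in the gas phase.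

Next comes the geometry of the saddle point. The optimised structure has an O10-C6 distance of 1.99 Å at the transition state. The forecast of 2.20 Å for O10-C6 was 0.21 Å too long. The other forming bond comes out with a C4-O7 distance of 2.14 Å. The forecast of 1.85 Å for C4-O7 was 0.29 Å too short. For scale, I set beside these an O10-C6 distance of 1.41 Å at the product end of the path and a C4-O7 distance of 1.40 Å.

Which pair of frontier orbitals stands closer? The gap from the HOMO of partner A to the LUMO of partner B at B3LYP-D3(BJ)/def2-SVP, 4.9 eV, is smaller than the gap from the HOMO of partner B to the LUMO of partner A at B3LYP-D3(BJ)/def2-SVP, 6.4 eV. What does it cost to bring each partner into shape? The electronic distortion energy of partner A at B3LYP-D3(BJ)/def2-SVP in the gas phase, 10.5 kcal/mol, is larger than that of partner B, 5.1 kcal/mol. I also note an electronic interaction energy of -20.9 kcal/mol between the two distorted partners at the transition state at B3LYP-D3(BJ)/def2-SVP in the gas phase.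

Now I want the electrons. One more convention comes here: by bond order is meant the Wiberg bond order in the IAO basis, by charge the IAO charge, at B3LYP-D3(BJ)/def2-SVP. For O10 the calculation has O10 with a charge of -0.48 e at the reactant end of the path and O10 with a charge of -0.42 e at the transition state. For O7 it has O7 with a charge of -0.36 e at the reactant end of the path and O7 with a charge of -0.43 e at the transition state. Between the molecules, partner A has given up 0.09 e of charge at the transition state, and partner B has taken up 0.09 e of charge at the transition state.

I look inside each partner next. Partner A shows a bond order of 1.22 for C8-C1 at the transition state and a bond order of 1.44 for C1-C4. Partner B shows a bond order of 1.66 for C6-O7.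

My final question: how far have the forming bonds come? The two new contacts carry a bond order of 0.28 for O10-C6 and a bond order of 0.17 for C4-O7. O10-C6 has made 26% of its change in bond order, and C4-O7 has made 18% of its change in bond order. On average the two forming bonds stand at 22% of their change in bond order. I write down a synchronicity of 0.81 at the transition state as well. The blind forecast that the transition state would be central does not hold: the saddle point is early.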